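`Fc1ccc([C:6]2=[C:3](C(F)(F)F)[CH2:5][C:2](=[O:4])[CH2:7]2)cc1`

Look for two bonds, C7-C2 and C5-C2, in the reaction as drawn: `Fc1ccc([C:6]2=[C:3](C(F)(F)F)[CH2:5][C:2](=[O:4])[CH2:7]2)cc1>>[O+:4]#[C-:2].Fc1ccc([C:6](=[CH2:7])[C:3](C(F)(F)F)=[CH2:5])cc1`. The step drawn here, read from left to right, is a cheletropic loss of carbon monoxide from a cyclic ketone to a diene.

What is the reactant, then? You have a five-membered ring of carbon atoms, and it is a ketone: C2 is the carbonyl carbon, and O4 is its oxygen. C2 is bonded to two methylene carbons, C5 and C7, each with two hydrogens. C5 is bonded on to C3, C7 is bonded on to C6, and C3 and C6 share the double bond of the ring.

What sits on that double bond? C3 carries the trifluoromethyl group. C6 carries a phenyl ring with a fluorine in the para position.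

Which bonds break? Both C7-C2 and C5-C2 break, and both end at C2. No new bond appears between atoms that were apart in the reactant. What leaves? C2 and O4 leave as carbon monoxide, drawn with a negative formal charge on C2 and a positive formal charge on O4. C2-O4 stands there as a triple bond.

And what of the four carbons that remain? C7-C6 rises to a double bond. C3-C5 rises to a double bond. C6-C3 drops to a single bond. You now have an open chain, the diene, with C7 and C5 as its methylene ends.

Every barrier is taken from the reactant at its lowest located minimum; a solvent model enters by single points alone, on the geometries optimised in the gas phase; the level is B3LYP-D3(BJ)/def2-SVP throughout, and the kind of energy is electronic. In the gas phase this step's barrier is 55.6 kcal/mol; in a conductor-like polarizable continuum model of toluene it is 56.8 kcal/mol; the shift with the change of medium is +1.2 kcal/mol. Across the 453 steps counted in this class, the same change of medium shifts the barrier by +1.1 kcal/mol in the median, and by +0.6 kcal/mol to +1.4 kcal/mol in eight of ten; this step is one of the counted; it lies within that span. For a further step that belongs to this class, add 1.1 kcal/mol to the value in the gas phase, and the result estimates that step's barrier in the conductor-like model of toluene; the margin on that is 0.5 kcal/mol, the farthest that the span runs from its median; the margin is as wide as the shift scatters in the class and says nothing of a model's accuracy. Worked through for this step, 55.6 kcal/mol plus 1.1 kcal/mol equals 56.7 kcal/mol; the barrier computed in the conductor-like model of toluene is 56.8 kcal/mol, so that 0.1 kcal/mol lies between the two, inside the margin; with nothing added the gap would be 1.2 kcal/mol.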